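Study notes on one change at one alkene carbon. The azide `COC(=O)[N:5]=[N+:6]=[N-:3]` carries the ester group on N5, and N3 is its terminal nitrogen. Drawn with labels, the tert-butyl member runs `COC(=O)[N:5]=[N+:6]=[N-:3].CC(C)(C)[CH:9]=[CH2:1]>>COC(=O)[N:5]1[N:6]=[N:3][C@@H:9](C(C)(C)C)[CH2:1]1`. Two bonds form in it: N5-C1 at the methylene end of the alkene and N3-C9 at the substituted end. The second member keeps the same azide and swaps only the group on C9: its alkene is `[CH2:1]=[CH:9]O[Si](C)(C)C`, with the trimethylsiloxy group where the tert-butyl group stood. So the changed group sits directly on an atom that gains a bond, and C9 is joined to oxygen in one member and to a quaternary carbon in the other.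

What would one expect from the structures alone? The forecaster reasoned that the ester group would pull density out of the azide, and that the alkene would then react through its filled pi orbital. It reasoned that the tert-butyl group would offer weak help by induction and would add a cost next to the forming bond at C9. The forecaster expected the oxygen lone pair of the trimethylsiloxy group to raise the alkene orbital strongly. The forecaster argued that pairing C1 with N5 would spend part of that advantage. The forecaster concluded that the trimethylsiloxy member would have the lower barrier, and it guessed a size for the gap.

Energies now: unless something else is named, an energy here is an electronic energy at ωB97M-V/def2-TZVP on geometries from B3LYP-D3(BJ)/def2-SVP in the gas phase and a barrier is counted from the separated molecules. The blind forecast that the trimethylsiloxy member would have the lower barrier does not hold: the barrier in electronic energy above the separated molecules at ωB97M-V/def2-TZVP//B3LYP-D3(BJ)/def2-SVP in the gas phase for the tert-butyl member, 21.7 kcal/mol, is lower than that for the trimethylsiloxy member, 23.0 kcal/mol. On the size of the gap, the blind forecast of 3.0 kcal/mol for the gap by which the trimethylsiloxy member would lie below the other, both barriers taken in electronic energy above the separated molecules at ωB97M-V/def2-TZVP//B3LYP-D3(BJ)/def2-SVP in the gas phase, came out 4.3 kcal/mol too large. In the calculation, the barrier in electronic energy above the separated molecules at ωB97M-V/def2-TZVP//B3LYP-D3(BJ)/def2-SVP in the gas phase of the trimethylsiloxy member lies 1.3 kcal/mol above that of the tert-butyl member. For comparison, the barrier in electronic energy above the separated molecules at B3LYP-D3(BJ)/def2-SVP in the gas phase for the tert-butyl member, 14.3 kcal/mol, and that for the trimethylsiloxy member, 14.9 kcal/mol, are about the same.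

Now the two transition states, one bond at a time. Here charges are IAO charges and bond orders are Wiberg bond orders in the IAO basis, at B3LYP-D3(BJ)/def2-SVP. The reacting atoms form a ring of five atoms in each. The transition state is early in both members. The changed group stands on C9. Then the bond to ask about is N3-C9. N3-C9 at the transition state of the trimethylsiloxy member, 2.16 Å, is shorter than that bond at the transition state of the tert-butyl member, 2.21 Å. At the methylene end the bond is N5-C1. N5-C1 at the transition state of the tert-butyl member, 2.16 Å, is longer than that bond at the transition state of the trimethylsiloxy member, 2.10 Å. Inside a single member, N3-C9 at the transition state of the tert-butyl member, 2.21 Å, is longer than N5-C1, 2.16 Å, and N5-C1 at the transition state of the trimethylsiloxy member, 2.10 Å, is shorter than N3-C9, 2.16 Å.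

For the end of the step, with `COC(=O)N1C[C@H](C(C)(C)C)N=N1` and `COC(=O)N1C[C@H](O[Si](C)(C)C)N=N1` as products, the reaction energy in electronic energy between the separate, relaxed molecules of the two sides at ωB97M-V/def2-TZVP//B3LYP-D3(BJ)/def2-SVP in the gas phase for the tert-butyl member, -33.6 kcal/mol, is lower than that for the trimethylsiloxy member, -32.0 kcal/mol.

Back at the saddle points, on the azide nitrogens, the two members are about the same in the charge on N5 and the charge on N3, all at the transition state. Now the alkene carbons. On the carbon that carries the changed group, the charge on C9 at the transition state of the trimethylsiloxy member, 0.08 e, is more positive than that at the transition state of the tert-butyl member, -0.14 e. At the methylene end, the charge on C1 at the transition state of the tert-butyl member, -0.23 e, is more positive than that at the transition state of the trimethylsiloxy member, -0.27 e.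

Which way does the charge on C1 at the transition state go with the barrier in this pair?

In this pair the lower barrier in electronic energy above the separated molecules at ωB97M-V/def2-TZVP//B3LYP-D3(BJ)/def2-SVP in the gas phase goes with the less negative charge on C1 at the transition state.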